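Which groups sit on or next to the reacting atoms of `O=c1o[cH:4][cH:8][cH:2][cH:9]1.CO[C:1](C)=[CH2:6]>>CO[C@:1]1(C)[C@H:9]2C(=O)O[C@H:4]([CH:8]=[CH:2]2)[CH2:6]1`?

The step drawn here, read from left to right, is a Diels-Alder reaction of a 2-pyrone with an alkene.

The pyrone `O=c1[cH:9][cH:2][cH:8][cH:4]o1` is a six-membered ring of five carbons and one oxygen, with a carbonyl group on one of the carbons. Its reacting atoms are C4 and C9, each carrying one hydrogen. C4 stands next to the ring oxygen and C9 next to the carbonyl carbon, and C8 and C2 link the two along the other edge of the ring. The alkene `[CH2:6]=[C:1](C)OC` has two unlike ends: C1 bears a methoxy group and a methyl group, and C6 bears two hydrogens.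

Which atoms become joined? Two bonds form, C9-C1 and C4-C6.

What happens to the bonds between them? C1-C6 drops to a single bond, C8-C4 drops to a single bond and C9-C2 drops to a single bond, while C2-C8 rises to a double bond. No atom leaves a partner it held on the left.

What does the product look like? In `CO[C@@:1]1(C)[CH2:6][C@H:4]2[CH:8]=[CH:2][C@@H:9]1C(=O)O2`, C9 and C4 are bridgeheads joined by three bridges: the carbonyl carbon with the former ring oxygen, the pair C2 and C8, and the pair C1 and C6. C1 now carries the methoxy group, the methyl group, C6 and C9.

Electronic energies in the gas phase are used throughout; reaction energies are differences between the separate, relaxed molecules of the two sides; one set of geometries, optimised at B3LYP-D3(BJ)/def2-SVP, serves both levels. For this step the calculation gives a reaction energy of -19.6 kcal/mol at B3LYP-D3(BJ)/def2-SVP and of -24.7 kcal/mol at ωB97M-V/def2-TZVP; the shift is -5.1 kcal/mol. Among the 317 steps counted for this class, shifts run from -6.4 kcal/mol to -4.2 kcal/mol in eight cases of ten, with a median of -5.2 kcal/mol; this step is among those counted and lies inside that span. Given a further step of the class, the reaction energy at ωB97M-V/def2-TZVP is estimated as the one at B3LYP-D3(BJ)/def2-SVP less 5.2 kcal/mol, with a margin of 1.2 kcal/mol, that span's farthest reach from its median; that margin is on the change of level alone. Applied to this step, the rule turns -19.6 kcal/mol into -24.8 kcal/mol (less 5.2 kcal/mol), where ωB97M-V/def2-TZVP gives -24.7 kcal/mol; the two values lie 0.1 kcal/mol apart, inside the margin.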